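The forecaster reasoned on seeing `c1cc([C:5]([CH:7]=[C:9]=[O:8])=[O:1])ccn1.FC(F)(F)[CH:6]=[O:4]>>FC(F)(F)[C@H:6]1[O:1][C:5](c2ccncc2)=[CH:7][C:9](=[O:8])[O:4]1` that the central ketene carbon C9 should be strongly electrophilic. The step drawn here, read from left to right, is a [4+2] cycloaddition of an alpha-oxoketene with a carbonyl compound to a 1,3-dioxin-4-one. Partner A is `[O:8]=[C:9]=[CH:7][C:5](=[O:1])c1ccncc1`, which bears O1, C5, C7, O8 and C9, and partner B is `[O:4]=[CH:6]C(F)(F)F`, which bears O4 and C6. In partner A, C5 carries the pyridine ring and the ketone oxygen O1, C7 links C5 to the ketene carbon C9, and C9 carries O8. Partner B is an aldehyde: C6 carries the trifluoromethyl group and O4. Two bonds form, O1-C6 and C9-O4. The product, `[O:8]=[C:9]1[CH:7]=[C:5](c2ccncc2)[O:1][C@H:6](C(F)(F)F)[O:4]1`, carries a six-membered ring. On the way C5-C7 rises to a double bond. O1-C5 drops to a single bond, as do C7-C9 and C6-O4. In the drawn product C6 keeps its hydrogen and its trifluoromethyl group and is bonded to both O1 and O4, while O8 stays outside the ring as the carbonyl oxygen on C9.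

The forecaster judged O4 a decent lone-pair donor despite the trifluoromethyl group. The forecaster reasoned that C9-O4 should be the short contact at the transition state, already close to a stretched single bond. It expected O1 to be a weak nucleophile, conjugated into the pyridyl enone. The forecaster judged that C6 would be unusually electrophilic, yet it still expected O1-C6 to stay long at that point. The forecaster thought the pyridyl group on C5 would slightly lower the donor ability of that chain, with a small effect on the barrier. The forecaster argued that a reactive ketene, an activated aldehyde and a strongly exothermic ring closure should keep the barrier from the separated molecules low. It concluded that the transition state should lie early, with the ring far from closed. The forecaster pictured the aldehyde as only loosely bound at that point.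

Now to the calculation. The path has a single stage. The saddle point on it has a single imaginary frequency of 197i cm-1. How far apart are the reacting atoms there? The optimised structure has an O1-C6 distance of 2.00 Å at the transition state. The forecast of 2.35 Å for O1-C6 came out 0.35 Å too long. The other contact stands at a C9-O4 distance of 2.13 Å. The forecast of 1.90 Å for C9-O4 came out 0.23 Å too short. For scale, the ring on the product side has an O1-C6 distance of 1.41 Å at the product end of the path and a C9-O4 distance of 1.40 Å. Of the stretching of the two forming bonds in the imaginary mode, O1-C6 makes up 29%.

Next comes the height of the climb. The level is ωB97M-V/def2-TZVP//B3LYP-D3(BJ)/def2-SVP in the gas phase and the energies are given in electronic energy, unless something else is named; a barrier is counted from the separated molecules. Starting from the complex of the two partners, the calculation gives a 7.2 kcal/mol barrier in electronic energy above the complex of the two partners at ωB97M-V/def2-TZVP//B3LYP-D3(BJ)/def2-SVP in the gas phase. For comparison there is also a 4.3 kcal/mol barrier in electronic energy above the separated molecules at ωB97X-D/def2-TZVP//B3LYP-D3(BJ)/def2-SVP in the gas phase. The main figure is a 1.5 kcal/mol barrier in electronic energy above the separated molecules at ωB97M-V/def2-TZVP//B3LYP-D3(BJ)/def2-SVP in the gas phase. The blind forecast of 11.0 kcal/mol for the barrier in electronic energy above the separated molecules at ωB97M-V/def2-TZVP//B3LYP-D3(BJ)/def2-SVP in the gas phase came out 9.5 kcal/mol too high. Across the whole step the calculation has a -32.8 kcal/mol reaction energy in electronic energy between the separate, relaxed molecules of the two sides at ωB97M-V/def2-TZVP//B3LYP-D3(BJ)/def2-SVP in the gas phase.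

What does the saddle point cost the two molecules? Reshaping them has its price: the electronic distortion energy of partner B at B3LYP-D3(BJ)/def2-SVP in the gas phase, 4.8 kcal/mol, is smaller than that of partner A, 10.6 kcal/mol. Against that cost stands an electronic interaction energy of -20.4 kcal/mol between the two distorted partners at the transition state at B3LYP-D3(BJ)/def2-SVP in the gas phase.

Which way do the electrons go? The frontier orbitals come next, and partner A has the HOMO of partner A at -7.3 eV at B3LYP-D3(BJ)/def2-SVP and the LUMO of partner A at -2.3 eV at B3LYP-D3(BJ)/def2-SVP. Partner B has the HOMO of partner B at -8.3 eV at B3LYP-D3(BJ)/def2-SVP and the LUMO of partner B at -2.2 eV at B3LYP-D3(BJ)/def2-SVP. On the orbitals across the pair, the gap from the HOMO of partner A to the LUMO of partner B at B3LYP-D3(BJ)/def2-SVP, 5.1 eV, is smaller than the gap from the HOMO of partner B to the LUMO of partner A at B3LYP-D3(BJ)/def2-SVP, 6.0 eV. Bond orders are Wiberg bond orders in the IAO basis and charges are IAO charges, at B3LYP-D3(BJ)/def2-SVP. Partner A has given up 0.08 e of charge at the transition state, and partner B has taken up 0.08 e of charge at the transition state.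

And what has happened to the bonds at this point? The two new ones stand at an O1-C6 bond order of 0.27 at the transition state and a C9-O4 bond order of 0.18. Of the bonds already present, the optimised structure has an O1-C5 bond order of 1.54 and a C6-O4 bond order of 1.67. The carbon chain of partner A has a C5-C7 bond order of 1.24 and a C7-C9 bond order of 1.43. O1-C6 has covered 26% of the way to its product bond order, and C9-O4 has covered 18% of the way to its product bond order. The two forming bonds have made 22% of their change in bond order on average. As to where the saddle point sits on the path, the blind forecast that the transition state would be early holds: the saddle point is early.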